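Begin with what the forecaster could see, and what it could not. It saw the structures, the bonds that change and what was asked. It saw no number from the calculation. You stand in the same place now, so here is the reaction as drawn: `CCC(=O)[N:8]=[S@:1](C)[CH:9](C)[CH3:7]>>CCC(=O)[NH:8][S:1]C.C[CH:9]=[CH2:7]`. As drawn, from left to right, this step is a syn elimination of a sulfilimine over five centres, the nitrogen taking the beta hydrogen, giving an alkene and a sulfenamide.

What can you read off the drawing? S1 carries a methyl group, N8 by a double bond, and C9, the methine carbon of the isopropyl group. N8 carries the acyl group. C7 is one of the two methyl carbons on C9, and H7 is one of its hydrogens. Which bonds change? H7-N8 forms, H7-C7 breaks and C9-S1 breaks, C7-C9 rises to a double bond, and S1-N8 drops to a single bond.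

How hard should this step be? The forecaster reasoned that the acyl group would pull on the nitrogen lone pair and make N8 a poorer internal base. That should raise the barrier. The forecaster thought that the C9-S1 bond to a secondary carbon would be weak. C9 should also carry partial positive character with ease. The methyl group on C9 should stabilise the incipient alkene. The forecaster concluded that the barrier would come from a balance of these effects.

And the geometry? The forecaster pictured C9-S1 as stretched but still unbroken at the transition state. It expected H7 to be roughly midway in flight and slightly closer to C7 than to N8. The forecaster concluded that such a hydrogen and such a stretched bond would put the transition state in the middle of the path.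

Now turn to the calculation, and take one convention with you: unless the sentence names something else, read every energy as free energy (harmonic, 1 atm) at ωB97X-D/def2-TZVP on geometries from B3LYP-D3(BJ)/def2-SVP in the gas phase and every barrier as measured from the minimum at the reactant end of the path. For the climb out of the sulfilimine, the calculation gives a barrier that comes to 27.6 kcal/mol in free energy (harmonic, 1 atm) above the minimum at the reactant end of the path at ωB97X-D/def2-TZVP//B3LYP-D3(BJ)/def2-SVP in the gas phase. The blind forecast of 29.0 kcal/mol for the barrier in free energy (harmonic, 1 atm) above the minimum at the reactant end of the path at ωB97X-D/def2-TZVP//B3LYP-D3(BJ)/def2-SVP in the gas phase lies 1.4 kcal/mol over the calculated value and counts as a hit.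

What of the products? The step has a reaction energy of -10.1 kcal/mol in free energy (harmonic, 1 atm) between the minima at the two ends of the path at ωB97X-D/def2-TZVP//B3LYP-D3(BJ)/def2-SVP in the gas phase.

Next, the lengths of the bonds on the list. Take the carbon-sulfur bond. The sulfilimine has a C9-S1 distance of 1.85 Å at the reactant end of the path. The optimised saddle point has a C9-S1 distance of 2.42 Å at the transition state. The forecast of 2.30 Å for C9-S1 is 0.12 Å shorter than the calculated value and counts as a hit.

Where is the hydrogen? On the side it leaves, you begin with an H7-C7 distance of 1.10 Å at the reactant end of the path. The saddle point holds it at an H7-C7 distance of 1.28 Å at the transition state, and on the side it reaches there is an H7-N8 distance of 1.43 Å. The forecast of 1.35 Å for H7-N8 is 0.08 Å shorter than the calculated value and counts as a hit. Next comes an H7-N8 distance of 1.02 Å at the product end of the path.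

Lengths give you one view, and electrons give you another. For what comes next, the bond orders are of Wiberg's kind, in the IAO basis and the charges are IAO charges, at B3LYP-D3(BJ)/def2-SVP. On sulfur the calculation has 0.86 e on S1 at the reactant end of the path and 0.51 e on S1 at the transition state. Nitrogen shows -0.70 e on N8 at the reactant end of the path and -0.56 e on N8 at the transition state.

What do the bond orders say at the saddle point? You find H7-N8 with a bond order of 0.35, H7-C7 with a bond order of 0.55 and C9-S1 with a bond order of 0.44. The bond order of H7-C7 at the transition state, 0.55, is larger than that of C9-S1, 0.44. The carbon pair that ends as the alkene has C7-C9 with a bond order of 1.33 at the transition state.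

So how far has each bond come? H7-N8 has made 40% of its change in bond order. H7-C7 has made 43% of its change in bond order. H7-C7 and H7-N8 are about equally far along at the transition state, and along the path H7-C7 and H7-N8 change together. C9-S1 has made 53% of its change in bond order at the transition state. Along the path the bonds change in one stage. The three forming and breaking bonds have made 45% of their change in bond order on average at the transition state, and the calculation adds a synchronicity of 0.92 at the transition state. The blind forecast that the transition state would be central holds: this is a central transition state.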